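The two reacting carbons of `[CH:6]#[C:1]C(C)(C)c1ccco1` carry different groups. C1 is bonded to a quaternary carbon that holds two methyl groups and a furan ring, and C6 is a terminal carbon with its own hydrogen. In the second molecule, `C[S:5][OH:2]`, S5 holds a methyl group and O2, and O2 holds H2. Read with its labels, the reaction is `CC(C)(c1ccco1)[C:1]#[CH:6].C[S:5][OH:2]>>CC(C)(c1ccco1)[C:1](=[CH2:6])[S@@:5](C)=[O:2]`. The step drawn here, read from left to right, is a syn addition of a sulfenic acid to an alkyne over five centres, giving the vinyl sulfoxide. As drawn, C6-H2 forms, C1-S5 forms and O2-H2 breaks, while S5 keeps O2 and its methyl group. The link between C1 and C6 is a triple bond on the left and a double bond on the right, and S5-O2 goes from a single bond to a double bond.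

The saddle point between these two ends can be quoted as several different numbers, all correct. How high is the barrier in bare electronic energy? Where does it stand once zero-point energy, enthalpy and free energy take the place of that quantity? How far do the low modes and the standard state move it, and what do other levels of theory give on the same geometries?

The level is ωB97M-V/def2-TZVP//B3LYP-D3(BJ)/def2-SVP in the gas phase and the energies are given in electronic energy, unless something else is named; a barrier is counted from the separated molecules. For the bare electronic energy the calculation finds an 8.9 kcal/mol barrier above the separated molecules, in electronic energy at ωB97M-V/def2-TZVP//B3LYP-D3(BJ)/def2-SVP in the gas phase. With zero-point energy included, the saddle point has an 8.0 kcal/mol barrier above the separated molecules, in electronic energy with zero-point energy at ωB97M-V/def2-TZVP//B3LYP-D3(BJ)/def2-SVP in the gas phase. In enthalpy the step shows a 7.1 kcal/mol barrier above the separated molecules, in enthalpy at ωB97M-V/def2-TZVP//B3LYP-D3(BJ)/def2-SVP in the gas phase. In free energy the step shows a 21.5 kcal/mol barrier above the separated molecules, in free energy (harmonic, 1 atm) at ωB97M-V/def2-TZVP//B3LYP-D3(BJ)/def2-SVP in the gas phase. A different treatment of the low modes gives a 21.8 kcal/mol barrier above the separated molecules, in free energy (low modes after Grimme, 1 atm) at ωB97M-V/def2-TZVP//B3LYP-D3(BJ)/def2-SVP in the gas phase. The standard state of a free energy for a dissolved species is the concentration to which that free energy refers, a molar concentration in place of a gas pressure. On that reference the saddle point shows a 19.6 kcal/mol barrier above the separated molecules, in free energy (harmonic, 1 M) at ωB97M-V/def2-TZVP//B3LYP-D3(BJ)/def2-SVP in the gas phase. Applying the same reference to the other treatment of the low modes gives a 19.9 kcal/mol barrier above the separated molecules, in free energy (low modes after Grimme, 1 M) at ωB97M-V/def2-TZVP//B3LYP-D3(BJ)/def2-SVP in the gas phase.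

The geometries can stay fixed while the method of the energy changes. In the calculation, the barrier in electronic energy above the separated molecules in the gas phase, always with the saddle point and the minima on both sides as optimised at B3LYP-D3(BJ)/def2-SVP, comes to 3.0 kcal/mol at B3LYP-D3(BJ)/def2-SVP, 3.3 kcal/mol at B3LYP-D3(BJ)/6-31G(d), 10.7 kcal/mol at M06-2X/6-311+G(d,p), 2.0 kcal/mol at PBE0-D3(BJ)/def2-TZVP and 8.9 kcal/mol at ωB97M-V/def2-TZVP. Taking the levels in turn, set against B3LYP-D3(BJ)/def2-SVP, B3LYP-D3(BJ)/6-31G(d)//B3LYP-D3(BJ)/def2-SVP moves the barrier, counted from the separated molecules, by 0.3 kcal/mol, which counts as about the same, both in electronic energy in the gas phase. Next, set against B3LYP-D3(BJ)/def2-SVP, M06-2X/6-311+G(d,p)//B3LYP-D3(BJ)/def2-SVP raises the barrier, counted from the separated molecules, by 7.7 kcal/mol, both in electronic energy in the gas phase. Finally, set against B3LYP-D3(BJ)/def2-SVP, PBE0-D3(BJ)/def2-TZVP//B3LYP-D3(BJ)/def2-SVP moves the barrier, counted from the separated molecules, by 1.0 kcal/mol, which counts as about the same, both in electronic energy in the gas phase.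

The path ends in the vinyl sulfoxide `[CH2:6]=[C:1]([S@@:5](C)=[O:2])C(C)(C)c1ccco1`, with S5 on C1 and the former H2 on C6. The step has a reaction energy of -17.7 kcal/mol between the minima at the two ends of the path, in electronic energy at B3LYP-D3(BJ)/def2-SVP in the gas phase. It also has a reaction energy of -24.6 kcal/mol between the minima at the two ends of the path, in electronic energy at ωB97M-V/def2-TZVP//B3LYP-D3(BJ)/def2-SVP in the gas phase.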